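Which bonds are made, and which change their order, when `C/[CH:2]=[CH:7]/[CH:5]=[CH:6]/COC/[CH:3]=[CH:1]/C(F)(F)F>>C[C@@H:2]1[CH:7]=[CH:5][C@@H:6]2COC[C@@H:3]2[C@H:1]1C(F)(F)F` runs from left to right?

As drawn, from left to right, this step is an intramolecular Diels-Alder reaction.

Two bonds have to be made: C2-C1 and C6-C3. No bond has to break outright, and the other changes are changes of order. C1-C3 drops to a single bond, and so do C2-C7 and C5-C6, while C7-C5 rises to a double bond.

The reactant is a single open chain with no ring. Its diene spans four carbons, C2, C7, C5 and C6, with one double bond between C2 and C7 and another between C5 and C6. C2 carries a methyl group and a hydrogen, while C7 and C5 carry one hydrogen each. C6 carries a hydrogen and a methylene group. That methylene group is bonded to an ether oxygen, the oxygen to a second methylene group, and this second group to C3. A linker of three atoms therefore joins C6 to C3. C3 is double-bonded to C1, which carries a hydrogen and the trifluoromethyl group. All three double bonds are drawn trans.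

The product has two rings, and the new bond C6-C3 is shared between them. One is a ring of six carbons, closed by the new bonds and holding the double bond between C7 and C5. The other is a ring of five atoms, made up of C6, C3, the two methylene groups and the oxygen. C2 now bears the methyl group, and C1 the trifluoromethyl group. C2, C1, C6 and C3 are drawn as four stereocentres.

Both barriers count from the reactant at its lowest located minimum, at B3LYP-D3(BJ)/def2-SVP in the gas phase, with geometries and harmonic frequencies of that level; in this class one molecule passes through the saddle point. Zero-point energy is what a molecule's vibrations keep at absolute zero; a barrier takes in its change from starting point to saddle point. The barrier goes from 21.6 kcal/mol in electronic energy to 22.3 kcal/mol with zero-point energy: by +0.7 kcal/mol. 338 reactions of the class are counted: their median correction is +0.8 kcal/mol, and four of five run from +0.4 kcal/mol to +1.1 kcal/mol. For a further reaction of the class: its electronic barrier plus 0.8 kcal/mol, margin 0.4 kcal/mol: enough in at least four of five counted reactions. Here: 21.6 kcal/mol plus 0.8 kcal/mol makes 22.4 kcal/mol, against 22.3 kcal/mol computed: 0.1 kcal/mol apart, inside the margin.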